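The bonds to be made and broken can be read off the drawing: `C[C:3]#[N+:6][N-:5]/[C:2](C)=[C:9](/C1OCCO1)[CH3:10]>>C/[CH:3]=[N:6]/[N:5]=[C:2](/C)[C:9](C1OCCO1)=[CH2:10]`. As drawn, from left to right, this step is a [1,6] shift of hydrogen from a methyl group, cis to the dipole on the far carbon of the vinyl group, to the nitrile carbon of an N-vinyl nitrile imine, giving an azine. This shift is one of two rival steps of this nitrile imine, and this calculation does not show it to beat the other, ring closure to a 4H-pyrazole. One bond forms, H10-C3, and one breaks, H10-C10. The left-hand molecule is the nitrile imine, `C[C:3]#[N+:6][N-:5]/[C:2](C)=[C:9](\[CH3:10])C1OCCO1`, neutral overall, with a formal plus charge on N6 and a formal minus charge on N5. The right-hand molecule is the azine, `[CH2:10]=[C:9](/[C:2](C)=[N:5]\[N:6]=[CH:3]\C)C1OCCO1`, with no formal charge on any atom. H10 sits on C10, a methyl carbon attached to C9, on the left, and on C3 on the right. The chain between those two carbons runs C10, C9, C2, N5, N6, C3, six atoms in all. Along that chain the drawing rewrites the bonds. N6-C3 is triple on the left and double on the right. C2-N5 rises to a double bond. C9-C2 drops to a single bond. C10-C9 rises to a double bond, and C10 becomes a methylene end. A methyl group sits on C3, and C2 bears a methyl group of its own. The substituent on C9 is a dioxolane ring. That ring has five members, two of them oxygen, and it is attached through the carbon between the two oxygens. Throughout this class one molecule becomes another; both reaction energies are differences between the reactant and the product, each at its lowest located minimum, product side less reactant side; everything here is at B3LYP-D3(BJ)/def2-SVP in the gas phase, the geometries and harmonic frequencies too. The correction of this step is +0.7 kcal/mol: its reaction energy is -20.8 kcal/mol in electronic energy and -20.1 kcal/mol with zero-point energy. The correction is a change in zero-point energy, the energy that every vibration keeps even at absolute zero: as many molecules leave as entered, and what changes is how stiff the vibrations are. Class aside, over 17,607 computed steps in which one molecule becomes another, none larger than 26 non-hydrogen atoms, the median of the corrections is 0.0 kcal/mol and four in five fall between -0.9 kcal/mol and +1.9 kcal/mol; so the rule by the count of molecules reads, for a step of no known class: its electronic reaction energy unchanged, with 1.9 kcal/mol as the margin. In this class by itself 99 steps are counted: a median correction of +0.7 kcal/mol, with four in five from +0.3 kcal/mol to +1.0 kcal/mol; the step told here stands inside that range. To estimate the reaction energy with zero-point energy of a further step of this class, add 0.7 kcal/mol to its electronic reaction energy and allow a margin of 0.4 kcal/mol, and at least four in five of the counted corrections lie that near the median; such a margin covers the correction alone and says nothing of how accurate either reaction energy is; the class's margin, 0.4 kcal/mol, is more than half of its median correction's 0.7 kcal/mol: the class's rule tells the sign of the correction rather than its size. On this step the rule by the count of molecules adds nothing: -20.8 kcal/mol against -20.1 kcal/mol computed, 0.7 kcal/mol apart, inside the count's margin of 1.9 kcal/mol. The class's rule on this step: -20.8 kcal/mol plus 0.7 kcal/mol gives -20.1 kcal/mol, which is the computed value to the tenth; here the class's rule comes nearer. B3LYP-D3(BJ)/def2-SVP puts this step's electronic reaction energy too high: on the same geometries ωB97M-V/def2-TZVP gives -27.8 kcal/mol.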